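`[Rh+2:2]<-1<-2<-3<-4([O:3]C(=[O:1])C)(<-[cH]5[cH]4[cH]3[cH]1[cH-]25)<-[n:5]1c([C@@H]2COC3(O2)CCCCC3)cc(nc1-c1[cH:6]cccn1)C1CC1`

The organic partner is a pyrimidine held on rhodium, Rh2, through its ring nitrogen N5. One carbon beside N5 carries a pyridine ring, the other a dioxolane acetal spiro-joined to a cyclohexane, and a cyclopropyl group sits elsewhere on the pyrimidine. In the pyridine, C6 bears H6. The step reads: `[Rh+2:2]<-1<-2<-3<-4([O:3]C(=[O:1])C)(<-[cH]5[cH]4[cH]3[cH]1[cH-]25)<-[n:5]1c([C@@H]2COC3(O2)CCCCC3)cc(nc1-c1[cH:6]cccn1)C1CC1>>[Rh+2:2]1<-2<-3<-4<-5(<-[O:3]=C([OH:1])C)(<-[n:5]6c([C@@H]7COC8(CCCCC8)O7)cc(C7CC7)nc6-c6nccc[c:6]61)<-[cH]1[cH-]2[cH]3[cH]4[cH]51`. An arrow marks a ligand atom that lends electrons to the metal, and arrows from neighbouring carbons stand together for one side-on hold. Both geometries and energies were obtained with OrbMol v2, which is a neural network potential. The ligands of Rh2 at the start include cyclopentadienyl and acetate. The acetate is attached through O3. At the start C6 touches Rh2, though the drawing shows no bond. What happens here is a metalation of an aromatic carbon by rhodium, with the proton passed to a bound carboxylate. In the drawing Rh2-C6 and H6-O1 form while C6-H6 breaks. The start is the form with one carboxylate arm free, and the cost of reaching it from the chelate is not counted. The system carries a single positive charge, with no counterion.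

Given a note on the starting form, the drawing and the kind of step, and no number, the forecaster read the metal as an electrophilic cationic rhodium centre with O1 left free as the internal base. It took the contact of C6 with the metal to lower the barrier of a concerted, acetate-assisted proton transfer. Against this it set the turning of the two rings toward coplanarity, the crowding from the acetal ring beside N5 and the modest basicity of acetate. For the end it pictured a strong rhodium-aryl bond within a chelate, with neutral acetic acid held through O3, and it judged the step slightly exothermic. At the transition state it placed the bond from Rh2 to C6 almost formed and the proton about midway to O1 but still nearer carbon.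

OrbMol v2 aims to copy ωB97M-V/def2-TZVPD; a small network taught at that level on like steps corrected its electronic energies. The electronic energies hold no zero-point energy, and a hydrogen moves in this step. Energies are gas-phase electronic energy, counted from the starting form. The calculation locates a saddle point 9.1 kcal/mol above the start. The path was traced from a single initial conformer. For the barrier the guess was 13.0 kcal/mol, 3.9 kcal/mol too high. Counted from the start, the final form is 11.7 kcal/mol lower. For the end minus the start the forecast was -3.0 kcal/mol, 8.7 kcal/mol too high. The profile also gives a return barrier of 20.8 kcal/mol. At the end, acetic acid sits on Rh2 through O3, and the pyridine and pyrimidine rings grip the metal through C6 and N5. The distances around the moving hydrogen and the metal complete the picture. Rh2-C6 goes from 2.54 Å through 2.20 Å at the saddle to 2.01 Å. The guess for Rh2-C6 in the transition structure, 2.17 Å, ended up 0.03 Å too short. At the start C6-H6 is 1.08 Å, at the saddle point 1.29 Å. On C6-H6 at the saddle the forecaster said 1.33 Å, which is 0.04 Å too long. At the saddle point H6-O1 is 1.36 Å, at the end 0.98 Å. At the saddle point the angle C6-H6-O1 comes to 170°. At the start Rh2-O3 is 2.02 Å, at the transition state 2.06 Å, at the end 2.14 Å. Rh2-N5 goes from 2.14 Å at the start to 2.15 Å at the saddle and to 2.14 Å at the end. The angle N5-Rh2-C6 moves from 77° at the saddle point to 79° at the end. The angle O3-Rh2-C6 measures 98° at the saddle.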